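`C[C:7](C)([CH2:6]O)[C@@H:2](C)[O:4]O`

As drawn, C2 carries a hydrogen, a methyl group and, through O4, the hydroperoxy group, while its neighbour C7 carries two methyl groups and, through C6, the hydroxymethyl group. The reaction is `C[C:7](C)([CH2:6]O)[C@@H:2](C)[O:4]O>>C[C:7](C)([O:4]O)[C@H:2](C)[CH2:6]O`. Comparing the two sides, C2-O4 and C7-C6 break while C2-C6 and C7-O4 form, so the hydroperoxy and hydroxymethyl groups trade places between the adjacent carbons C2 and C7.

The forecaster pictured a double shift through a single saddle point. It reasoned that four bonds reorganising at once should make the barrier very high, and it assumed that no low-lying intermediate would ease the cost. The forecaster judged the carbon-oxygen bond at C2 weaker than the carbon-carbon bond at C7, and it expected O4 to bridge the two carbons with greater ease than a saturated carbon could. The forecaster reasoned that C7-C6 would have to stretch and weaken for C6 to settle onto C2, so it expected C7-C6 to change before C2-C6. The forecaster thought the two ends alike in bonding and energy, so a central transition state should result. The forecaster inferred that a strong mismatch between the oxygen shift and the alkyl shift would give a path in two stages, an oxygen stage and then a carbon stage.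

For the path itself, unless something else is named, an energy here is an electronic energy at B3LYP-D3(BJ)/def2-SVP in the gas phase, and a barrier is counted from the minimum at the reactant end of the path. Bond orders are Wiberg bond orders in the IAO basis and charges are IAO charges.

The atoms to watch at the start of the stretch are C6 and O4, each still attached to its original carbon. 1% into the stretch of the path in which the bonds change, the electronic energy at B3LYP-D3(BJ)/def2-SVP in the gas phase stands at 25.8 kcal/mol above the minimum at the reactant end of the path; C2-C6 is 2.47 Å long (bond order 0.02), C7-O4 is 2.52 Å long (0.01), C7-C6 is 1.69 Å long (0.91), C2-O4 is 1.71 Å long (0.80).

Where on the way does the transition state lie? The transition state lies at 49% of the stretch of the path in which the bonds change. Regarding its position, the blind forecast that the transition state would be central holds: the four forming and breaking bonds have made 50% of their change in bond order at the transition state, on average: by that measure (under 40% early, over 60% late) it is central; where it lies on the way, in per cent of the stretch, is another measure.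

The climb to the saddle point comes out as a barrier of 93.4 kcal/mol in electronic energy above the minimum at the reactant end of the path at ωB97M-V/def2-TZVP//B3LYP-D3(BJ)/def2-SVP in the gas phase. The path's own figure is a barrier of 87.8 kcal/mol in electronic energy above the minimum at the reactant end of the path at B3LYP-D3(BJ)/def2-SVP in the gas phase. The blind forecast of 50.0 kcal/mol for the barrier in electronic energy above the minimum at the reactant end of the path at B3LYP-D3(BJ)/def2-SVP in the gas phase came out 37.8 kcal/mol too low.

Do the bonds change together or one after the other? Along the path C2-O4 changes before C2-C6, and along the path C7-O4 lags behind C7-C6. The blind forecast that the path would run in two stages does not hold: the path runs in one stage. As for the pair of bonds at C6, the forecast that C7-C6 would change before C2-C6 along the path stays open: the calculation does not settle it.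

Turn now to the new bonds C2-C6 and C7-O4, with the hydroxymethyl group on C2 and the hydroperoxy group on C7. 98% into the stretch of the path in which the bonds change, the electronic energy at B3LYP-D3(BJ)/def2-SVP in the gas phase stands at 29.6 kcal/mol above the minimum at the reactant end of the path; C2-C6 is 1.60 Å long (bond order 0.94), C7-O4 is 1.80 Å long (0.75), C7-C6 is 2.48 Å long (0.01), C2-O4 is 2.52 Å long (0.01). At 98% of that stretch the path is not yet at its end: the energy there lies 27.7 kcal/mol above the minimum at the product end of the path. The calculation gives a reaction energy of 1.9 kcal/mol in electronic energy between the minima at the two ends of the path at B3LYP-D3(BJ)/def2-SVP in the gas phase.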